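The bonds to be made and broken carry their atom labels in the reaction as drawn: `CC(=O)[C:1]#[N+:7][S-:5].C[C:8](c1c(F)c(F)c(F)c(F)c1F)=[O:9]>>CC(=O)[C:1]1=[N:7][S:5][C@:8](C)(c2c(F)c(F)c(F)c(F)c2F)[O:9]1`. As drawn, from left to right, this step is a 1,3-dipolar cycloaddition of a nitrile sulfide to a carbonyl group.

Two bonds form, C1-O9 and S5-C8, and no connection between two atoms is broken. O9-C8, the double bond of the reacting carbonyl group, drops to a single bond, and C1-N7, drawn as a triple bond on the left, stands as a double bond on the right. The nitrile sulfide, `CC(=O)[C:1]#[N+:7][S-:5]`, presents the chain C1, N7, S5. N7 bears a formal positive charge and the terminal S5 a formal negative charge. C1 has two neighbours here, N7 and the carbonyl carbon of an acetyl group. The partner, `C[C:8](=[O:9])c1c(F)c(F)c(F)c(F)c1F`, is a ketone with O9 as its oxygen; its carbonyl carbon C8 bears a methyl group and a pentafluorophenyl ring.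

The product, `CC(=O)[C:1]1=[N:7][S:5][C@:8](C)(c2c(F)c(F)c(F)c(F)c2F)[O:9]1`, carries no formal charges and contains a five-membered ring made up of one oxygen, one sulfur, one nitrogen and two carbon atoms. In that ring C1 has three neighbours: O9, N7 and the acetyl group. S5 links N7 to C8. C8 has four different substituents, namely O9, S5, the methyl group and the pentafluorophenyl ring, and the drawing gives this centre a defined configuration.

By reaction energy is meant the difference between the separate, relaxed molecules of the two sides; one set of geometries, optimised at B3LYP-D3(BJ)/def2-SVP, serves both levels; all energies are electronic energies in the gas phase. From B3LYP/def2-SVP to B3LYP-D3(BJ)/def2-SVP this step's reaction energy goes from -22.0 kcal/mol to -31.1 kcal/mol: the reaction energy shifts by -9.1 kcal/mol. Within the class, over 67 counted steps, the median shift is -7.3 kcal/mol and eight of ten fall between -9.4 kcal/mol and -5.6 kcal/mol; among those counted, this step lies inside that span. For a further step of this class, the estimate of the reaction energy at B3LYP-D3(BJ)/def2-SVP is the value at B3LYP/def2-SVP less 7.3 kcal/mol, with a margin of 2.1 kcal/mol, as far as that span reaches from the median; such a margin covers the move from one level to the other and says nothing of the error left at the second. Applied to this step, the rule turns -22.0 kcal/mol into -29.3 kcal/mol (less 7.3 kcal/mol), where B3LYP-D3(BJ)/def2-SVP gives -31.1 kcal/mol; the difference, 1.8 kcal/mol, is inside the margin; without the median shift the two values lie 9.1 kcal/mol apart. B3LYP-D3(BJ)/def2-SVP puts this step's reaction energy too high: on the same geometries ωB97M-V/def2-TZVP gives -39.7 kcal/mol.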